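As drawn in `COC(=O)[N:4]=[N+:1]=[N-:6].C[C:7]#[C:5]c1cccnc1>>COC(=O)[n:4]1[n:1][n:6][c:7](C)[c:5]1-c1cccnc1`, the azide chain runs N4, N1, N6, with the ester group on N4 and formal charges on N1, positive, and N6, negative. The alkyne carbon C5 carries a pyridine ring and the alkyne carbon C7 carries a methyl group. Two bonds form, N4-C5 and N6-C7. The product holds a five-membered ring of three nitrogens and two carbons, with the ester group on one ring nitrogen and the pyridine ring and the methyl group on the two ring carbons.

The step drawn here, read from left to right, is a 1,3-dipolar cycloaddition of an azide to an alkyne.

The forecaster reasoned that the ester group on N4 would draw electron density from the azide and make it a more willing partner than a simple alkyl azide. That group should trim the barrier somewhat. The forecaster judged an internal alkyne a poorer partner than a terminal one, with both ends shielded. It reasoned that the methyl group on C7 would donate electron density and, mistakenly, that this would work mildly against an electron-poor azide, when such donation in fact suits an electron-poor partner. The forecaster expected these effects to balance at a barrier somewhat below that of unactivated partners. The forecaster also expected a strongly downhill reaction, with two pi bonds traded for two new bonds and a new ring formed.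

For what comes next, unless something else is named, an energy here is an electronic energy at ωB97M-V/def2-TZVP on geometries from B3LYP-D3(BJ)/def2-SVP in the gas phase and a barrier is counted from the separated molecules. The calculation finds a barrier of 21.9 kcal/mol above the separated molecules, in electronic energy at ωB97M-V/def2-TZVP//B3LYP-D3(BJ)/def2-SVP in the gas phase. The blind forecast of 23.0 kcal/mol for the barrier in electronic energy above the separated molecules at ωB97M-V/def2-TZVP//B3LYP-D3(BJ)/def2-SVP in the gas phase came out 1.1 kcal/mol too high, which counts as a hit.

The same saddle point carries other barriers, each correct for its own kind of energy. Zero-point energy is the vibrational energy that a molecule retains even in its lowest state. That term leaves a barrier of 22.3 kcal/mol above the separated molecules, in electronic energy with zero-point energy at ωB97M-V/def2-TZVP//B3LYP-D3(BJ)/def2-SVP in the gas phase. The thermal correction brings a barrier of 22.1 kcal/mol above the separated molecules, in enthalpy at ωB97M-V/def2-TZVP//B3LYP-D3(BJ)/def2-SVP in the gas phase. The entropy term then gives a barrier of 34.6 kcal/mol above the separated molecules, in free energy (harmonic, 1 atm) at ωB97M-V/def2-TZVP//B3LYP-D3(BJ)/def2-SVP in the gas phase. A different handling of the low modes brings a barrier of 35.9 kcal/mol above the separated molecules, in free energy (low modes after Grimme, 1 atm) at ωB97M-V/def2-TZVP//B3LYP-D3(BJ)/def2-SVP in the gas phase. The standard state is a further choice. Harmonic modes give a barrier of 32.7 kcal/mol above the separated molecules, in free energy (harmonic, 1 M) at ωB97M-V/def2-TZVP//B3LYP-D3(BJ)/def2-SVP in the gas phase, and the Grimme treatment gives a barrier of 34.0 kcal/mol above the separated molecules, in free energy (low modes after Grimme, 1 M) at ωB97M-V/def2-TZVP//B3LYP-D3(BJ)/def2-SVP in the gas phase.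

The second starting point is the complex that the two partners form, the minimum at the reactant end of the path. From that minimum the climb comes out as a barrier of 28.7 kcal/mol above the complex of the two partners, in electronic energy at ωB97M-V/def2-TZVP//B3LYP-D3(BJ)/def2-SVP in the gas phase. Beside it stands a barrier of 29.1 kcal/mol above the complex of the two partners, in free energy (low modes after Grimme, 1 atm) at ωB97M-V/def2-TZVP//B3LYP-D3(BJ)/def2-SVP in the gas phase.

Where the step leads is the remaining question. The path spans a reaction energy of -54.2 kcal/mol between the minima at the two ends of the path, in electronic energy at ωB97M-V/def2-TZVP//B3LYP-D3(BJ)/def2-SVP in the gas phase. It also spans a reaction energy of -51.8 kcal/mol between the minima at the two ends of the path, in electronic energy at B3LYP-D3(BJ)/def2-SVP in the gas phase. The two sides show a reaction energy of -62.5 kcal/mol between the separate, relaxed molecules of the two sides, in electronic energy at ωB97M-V/def2-TZVP//B3LYP-D3(BJ)/def2-SVP in the gas phase. The blind forecast of -62.0 kcal/mol for the reaction energy in electronic energy between the separate, relaxed molecules of the two sides at ωB97M-V/def2-TZVP//B3LYP-D3(BJ)/def2-SVP in the gas phase came out 0.5 kcal/mol too high, which counts as a hit.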